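At the reactant end of the path, every bond of the two molecules still stands as drawn. The step reads `O=c1o[cH:5][cH:3][cH:4][c:9]1C(F)(F)F.CC(C)(C)[C:6]#[CH:2]>>CC(C)(C)[C:6]1=[CH:2][C@@:9]2(C(F)(F)F)C(=O)O[C@@H:5]1[CH:3]=[CH:4]2`.

The ring molecule has six ring atoms: the carbonyl carbon, the ring oxygen, then C5, C3, C4 and C9. C5 is bonded to the ring oxygen and carries a hydrogen. C9 is bonded to the carbonyl carbon and carries the trifluoromethyl group. The other molecule is an alkyne: C2 is its terminal carbon, with one hydrogen, and C6 carries the tert-butyl group. The step drawn here, read from left to right, is a Diels-Alder reaction of a 2-pyrone with an alkyne.

Setting the two sides of the drawing against each other, C9-C2 forms and C5-C6 forms. In the drawn product, C4-C3 rises to a double bond, C9-C4 and C3-C5 drop to a single bond, and C2 and C6 are joined by a double bond. C9 now has four single bonds: to C2, to C4, to the carbonyl carbon and to the trifluoromethyl group. C5 is bonded to the ring oxygen, to C3, to C6 and to its hydrogen. The carbonyl group and the ring oxygen remain as a bridge between C9 and C5, and the product is bicyclic.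

Two pairs of atoms are the ones to watch along the path: C9 with C2, and C5 with C6. The setting, unless another is named: electronic energy, B3LYP-D3(BJ)/def2-SVP, the gas phase; a barrier is measured from the complex of the two partners. Bond orders are Wiberg bond orders in the IAO basis. In the calculation, 1% of the way along the stretch of the path in which the bonds change the electronic energy at B3LYP-D3(BJ)/def2-SVP in the gas phase lies 14.4 kcal/mol above the complex of the two partners; C9-C2 measures 2.62 Å (bond order 0.05), C5-C6 measures 2.69 Å (0.05).

Where does the transition state lie? 42% of the stretch of the path in which the bonds change lies before the transition state.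

What do C9-C2 and C5-C6 measure there? On the computed path, 42% of the way along the stretch of the path in which the bonds change the electronic energy at B3LYP-D3(BJ)/def2-SVP in the gas phase lies 25.0 kcal/mol above the complex of the two partners; C9-C2 measures 2.27 Å (bond order 0.31), C5-C6 measures 2.20 Å (0.34).

How high is the climb to that saddle point? The computed climb is a 25.0 kcal/mol barrier in electronic energy above the complex of the two partners at B3LYP-D3(BJ)/def2-SVP in the gas phase. Beside it stands a 27.3 kcal/mol barrier in electronic energy above the complex of the two partners at ωB97M-V/def2-TZVP//B3LYP-D3(BJ)/def2-SVP in the gas phase.

How far have the bond changes come at the transition state? Judged by how far the bond changes have come at the transition state, 34% on average (under 40% early, over 60% late), the transition state is early; the per cent of the stretch says where it lies on the way, which is another measure. Along the path the bonds change in one stage.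

The atoms to look at again are C9 with C2, and C5 with C6. Then 99% of the way along the stretch of the path in which the bonds change the electronic energy at B3LYP-D3(BJ)/def2-SVP in the gas phase lies 15.8 kcal/mol below the complex of the two partners; C9-C2 measures 1.70 Å (bond order 0.90), C5-C6 measures 1.58 Å (0.94). The path goes on beyond the point at 99% of that stretch: the energy there is still 15.8 kcal/mol above the minimum at the product end of the path. The step has a reaction energy in electronic energy between the minima at the two ends of the path at B3LYP-D3(BJ)/def2-SVP in the gas phase that comes to -31.6 kcal/mol.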